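`C#[C:2][CH:7](C=C)[C-:5]=[NH2+:9]`

Bonds to make and break, by label: C5-C2 and C7-C2, in `C#[C:2][CH:7](C=C)[C-:5]=[NH2+:9]>>C#[C:2]/[C:5]([NH2:9])=[CH:7]/C=C`. A carbon-carbon bond forms, a carbon-carbon bond breaks, a carbon-carbon single bond becomes a double bond and a carbon-nitrogen double bond becomes a single bond: this step and the other members of its class, steps that start from one molecule, taken from a public data set and computed anew, share this pattern of bonds. Of a structure only the changing bonds, and which of them have an atom in common, decide on membership; 10 non-hydrogen atoms is the largest member's size.

Reactant first, an open chain. C7 is a saturated carbon with one hydrogen and three carbon neighbours: C2, a vinyl group and C5. C2 is the inner carbon of an ethynyl group, triply bonded to the terminal carbon that carries the alkyne hydrogen. C5 has two neighbours, C7 and N9, and carries no hydrogen; it is drawn with a formal minus charge. N9 bears two hydrogens and a formal plus charge, and the double bond between C5 and N9 joins the two charged atoms.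

The ethynyl group has to shift across to the neighbouring carbon, with C2 as the atom that changes partner: C5-C2 forms and C7-C2 breaks. C5-N9 drops to a single bond and C5-C7 rises to a double bond. At the saddle point, C2, C5 and C7 form a ring of three, and N9 lies outside it. In the neutral product, C5 bears the ethynyl group and an amino group and is double-bonded to C7, which bears its hydrogen and the vinyl group.

Electronic energies in the gas phase, barriers from the minimum at the reactant end of the path; both levels on geometries from B3LYP-D3(BJ)/def2-SVP. From M06-2X/def2-TZVP to ωB97M-V/def2-TZVP this step's barrier goes from 30.6 kcal/mol to 33.7 kcal/mol: by +3.1 kcal/mol. Over 137 steps of the class, computed alike, that change has a median of +2.1 kcal/mol; its middle eight tenths run from +1.2 kcal/mol to +2.8 kcal/mol: this step lies over the upper end of that span. The rule to carry over to a next step of this class computed alike: barrier at M06-2X/def2-TZVP plus the class's median gives the barrier at ωB97M-V/def2-TZVP, within 0.9 kcal/mol for eight of ten or more of the steps counted. For this step the sum of 30.6 kcal/mol and the median is 32.7 kcal/mol; the barrier at ωB97M-V/def2-TZVP is 33.7 kcal/mol, 1.0 kcal/mol away, outside the allowance; without the median the distance is 3.1 kcal/mol. This step belongs to the 137 steps counted.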